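Student: What has to happen to the bonds in `N/[N:4]=[NH+:1]\[CH-:8]N.C[CH2:3]C>>C[CH:3](C)[CH:8](N)[NH:1][NH:4]N`?

Tutor: The bonds to be made are C8-C3 and N4-H3, and the bond to be broken is C3-H3. In this step a carbon-carbon bond forms, a hydrogen-nitrogen bond forms, a carbon-hydrogen bond breaks and a nitrogen-nitrogen double bond becomes a single bond; the steps of its class, steps that start from two molecules, taken from a public data set and computed anew, all share this pattern of bonds between the same elements. For the class it counts which bonds change and which of them share an atom, nothing else in the molecules; no member has more than 9 non-hydrogen atoms.

Now let us read the drawing patiently, one molecule at a time. The molecule on the left is an open chain of five non-hydrogen atoms: an amino group on N4, then N4 doubly bonded to N1, then N1 singly bonded to C8, and a second amino group on C8. N1 carries one hydrogen and a formal positive charge; C8 carries one hydrogen and a formal negative charge, so the molecule as a whole is neutral. The partner is propane, `C[CH2:3]C`. Its central carbon is C3, which stands between two methyl groups and bears two hydrogens, and H3 is one of those two. At the saddle point the reacting atoms C3, H3, N4, N1 and C8 form a ring of five atoms. The product, `C[CH:3](C)[CH:8](N)[NH:1][NH:4]N`, is neutral at every atom: C8 now bears C3 as well as its amino group, C3 bears one hydrogen, and N1 and N4 each bear one hydrogen, that on N4 being H3.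

In this class two molecules meet at the saddle point; level, geometries and harmonic frequencies: B3LYP-D3(BJ)/def2-SVP, gas phase; both barriers count from the separated molecules. No vibration is ever at rest; what all of them keep at absolute zero is the zero-point energy, and its change enters the barrier. With zero-point energy the barrier of this step reads 32.6 kcal/mol, in electronic energy 34.5 kcal/mol: they differ by the correction, -1.9 kcal/mol. Counted over 36 of the class's steps, the correction has a median of -1.1 kcal/mol; the middle four fifths reach from -2.0 kcal/mol to -0.4 kcal/mol; the step told here lies inside that range. With only the electronic barrier of a further step in hand: take off 1.1 kcal/mol, keep 0.9 kcal/mol as margin; at least four of five counted steps lay inside. Checked on this step itself: 33.4 kcal/mol from the rule, 32.6 kcal/mol from the calculation, a distance of 0.8 kcal/mol, inside the margin.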